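`[RhH2+:1]<-1<-2(<-[P:3](C(C)C)(C(C)C)CC[P:5]2(C(C)C)C(C)C)(<-[OH]C)<-[CH2:6]=[CH:2]1CN(c1ccccn1)OCc1ccc(OC)cc1`

Two hydrogens, H1 among them, sit on Rh1 together with the side-on alkene C2-C6, and C2 carries a methylene leading to a nitrogen that bears a pyridine ring and an oxygen with a para-methoxybenzyl group: `[RhH2+:1]<-1<-2(<-[P:3](C(C)C)(C(C)C)CC[P:5]2(C(C)C)C(C)C)(<-[OH]C)<-[CH2:6]=[CH:2]1CN(c1ccccn1)OCc1ccc(OC)cc1>>[RhH+:1]<-1([C@@H:2]([CH3:6])CN(c2ccccn2)OCc2ccc(OC)cc2)(<-[P:3](CC[P:5]1(C(C)C)C(C)C)(C(C)C)C(C)C)<-[OH]C`. The ligands of Rh1 at the start include bis(diisopropylphosphino)ethane and methanol. The system holds a single positive charge, and no counterion was included. The step is a hydride shift from a cationic rhodium dihydride to the end carbon of a bound alkene. C6-H1 forms while Rh1-H1 and Rh1-C6 turn into an agostic contact. The other hydrogen on Rh1 stays in place, and P3 and P5 remain on the metal throughout, linked by their ethane bridge, with methanol attached through its oxygen. In the drawn end, C2 is a stereocentre bonded to Rh1, the new methyl carbon C6, the methylene and one hydrogen. At the start the alkene is already lined up with the bond from Rh1 to H1. Both geometries and energies come from OrbMol v2, which is a neural network potential. Forms with the ligands rearranged were not computed. Only this one step of the cycle was computed.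

Given the drawing, the kind of step and a note on the starting form, and no number, the forecaster took the metal for an electron-poor rhodium centre, well supported by the strongly donating P3 and P5, and judged H1 quite hydridic. It pictured a short slide of H1 onto C6 while C2 tightened onto the metal, with little reorganisation needed. Transfer to the unsubstituted end placed the metal on C2, a secondary alkyl that it found electronically acceptable, in the mistaken belief that the alkyl substituent stabilised a partial positive charge there; in a hydride insertion the carbon that takes the metal becomes partially negative. The isopropyl groups pressing against the branched alkyl and its large side chain counted slightly against the step, while the electron-withdrawing nitrogen beside the methylene, by weakening the hold on the alkene, counted for it. Such hydrogen migrations in cationic late-metal hydrides struck it as very easy, and the developing agostic contact from the new methyl group seemed to help the saddle point, so it committed to a figure for the barrier. It placed the saddle point early to middling, with H1 still firmly held by the metal and still far from C6.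

OrbMol v2 approximates ωB97M-V/def2-TZVPD; a small network taught at that level on like steps corrected the electronic energies. The electronic energies include no zero-point energy, and a hydrogen moves in this step. Values are gas-phase electronic energy, measured from the starting minimum. The calculation finds a barrier that comes to 3.6 kcal/mol. The barrier belongs to one initial conformer. The guess of 7.0 kcal/mol for the barrier proved 3.4 kcal/mol too high. The end lies at -0.8 kcal/mol against the start, which counts as level.

The geometry follows the transfer step by step. Rh1-H1 goes from 1.57 Å at the start to 1.62 Å in the transition state and to 1.83 Å at the end. On Rh1-H1 in the transition state the forecaster named 1.68 Å, which is 0.06 Å too long. Rh1-C6 comes to 2.25 Å at the saddle point, against 2.27 Å at the start and 2.31 Å at the end. The drawing omits it, but at the end H1 and C6 are still held by Rh1, an agostic contact, and at the end C6-H1 comes to 1.20 Å. The saddle-point length of C6-H1 is left out, as the method fixes it less well. At the start C2-C6 is 1.37 Å, at the saddle point 1.42 Å, at the end 1.49 Å, and Rh1-C2 moves from 2.15 Å at the transition state to 2.06 Å at the end. At the start Rh1-P3 is 2.39 Å, at the transition state 2.33 Å, at the end 2.25 Å, and at the transition state Rh1-P5 reads 2.32 Å; it is 2.28 Å at the start and 2.37 Å at the end. At the transition state the angle C2-Rh1-H1 comes to about 80°; it is about 100° at the start and 70° at the end.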